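Of the bonds to be made and broken in `C/[N:8]=[CH:7]/[CH:5]=[N+:3]=[N-:4]>>C[n:8]1[cH:7][cH:5][n:3][n:4]1`, there is one, N8-N4, and it is made. The step drawn here, read from left to right, is a ring closure of an alpha-diazoimine to a 1,2,3-triazole. The reactant is an open chain: N8 carries a methyl group and is double-bonded to C7, C7 is singly bonded to C5, and C5 is double-bonded to N3, which is double-bonded to the end nitrogen N4. N3 carries a formal positive charge and N4 a formal negative charge. N8 is the imine nitrogen and N4 the terminal nitrogen of the diazo group, and the new bond joins these two ends of the chain. The product is a neutral five-membered ring of three adjacent nitrogens and two carbons, each carbon bearing one hydrogen. In this ring N8 is bonded to the methyl carbon, C7 and N4. N8-C7 and C5-N3 drop to single bonds, and C7-C5 gains double-bond character. By reaction energy is meant the difference between the reactant and the product, each at its lowest located minimum; the geometries come from B3LYP-D3(BJ)/def2-SVP and stay the same at both levels; the comparison is of electronic energies in the gas phase. At M06-2X/def2-TZVP this step's reaction energy is -24.7 kcal/mol; at ωB97M-V/def2-TZVP it is -26.6 kcal/mol: a shift of -1.9 kcal/mol. In this class, with 92 steps counted, the shift has a median of -2.4 kcal/mol, eight of ten from -2.9 kcal/mol to -1.8 kcal/mol; this step is among those counted and lies inside that span. Given a further step of the class, the class's rule gives that step's reaction energy at ωB97M-V/def2-TZVP as the one at M06-2X/def2-TZVP less 2.4 kcal/mol; 0.6 kcal/mol is the margin, that span's farthest reach from its median; the margin is on the shift between the two levels alone, not on how accurate either level is. This step by the rule: -24.7 kcal/mol less 2.4 kcal/mol comes to -27.1 kcal/mol, where ωB97M-V/def2-TZVP gives -26.6 kcal/mol; the difference, 0.5 kcal/mol, is inside the margin.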